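On seeing `C=[C:5](O)[N:2](O)[CH:7]=[C:4](N)N>>C=[C:5](O)[C:4](N)(N)/[CH:7]=[N:2]/O`, the forecaster thought of a migration of C5 from N2 to C4 across C7. As drawn, C5 bears a hydroxyl group and a methylene end and is bonded to N2. N2 bears a second hydroxyl group and is bonded to C7. C7 is double-bonded to C4, and C4 bears two amino groups. On the product side, C5 is bonded to C4 and N2 is double-bonded to C7. The C5-C4 bond forms, N2-C5 breaks, N2-C7 rises to a double bond and C4-C7 drops to a single bond.

The forecaster pictured a compact arrangement in which N2, C7, C4 and C5 would all lie within bonding distance of one another. It reasoned that the migrating carbon would bond poorly to both ends at once and that the shift would be costly for that reason. The forecaster argued that the substituents would help considerably. It thought that the two amino groups on C4 would push electron density toward C5 as the new bond developed. It also thought that the hydroxyl group on N2 would let that nitrogen accept the developing double bond to C7. The forecaster concluded that these groups would bring the barrier below that of an unsubstituted hydrocarbon shift. It assumed that the step would still need a strong push. For the transition state, the forecaster expected N2-C5 to be stretched well beyond its normal length, and it expected C5-C4 to be still long. It judged that the two partial bonds would be developed to a comparable degree. The forecaster concluded that the transition state would be central.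

The energies come in here, and the level is ωB97M-V/def2-TZVP//B3LYP-D3(BJ)/def2-SVP in the gas phase and the energies are given in electronic energy, unless something else is named; a barrier is counted from the minimum at the reactant end of the path. The step as a whole comes with a -0.8 kcal/mol reaction energy in electronic energy between the minima at the two ends of the path at ωB97M-V/def2-TZVP//B3LYP-D3(BJ)/def2-SVP in the gas phase. How high is the climb? The calculation gives a barrier of 76.1 kcal/mol in electronic energy above the minimum at the reactant end of the path at ωB97M-V/def2-TZVP//B3LYP-D3(BJ)/def2-SVP in the gas phase. The blind forecast of 38.0 kcal/mol for the barrier in electronic energy above the minimum at the reactant end of the path at ωB97M-V/def2-TZVP//B3LYP-D3(BJ)/def2-SVP in the gas phase came out 38.1 kcal/mol too low.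

Next come the lengths of the two bonds that form and break. For the new bond, the optimised structures have C5-C4 measuring 1.54 Å at the product end of the path, against C5-C4 measuring 1.99 Å at the transition state. The forecast of 2.20 Å for C5-C4 came out 0.21 Å too long. The bond that breaks starts from N2-C5 measuring 1.42 Å at the reactant end of the path and stands at the saddle of the path with N2-C5 measuring 1.52 Å at the transition state. The forecast of 2.05 Å for N2-C5 came out 0.53 Å too long.

What remains is the electronic picture of this structure, and the charges are IAO charges and the bond orders are of Wiberg's kind, in the IAO basis, at B3LYP-D3(BJ)/def2-SVP. The two bonds that form and break carry a bond order of 0.47 for C5-C4 at the transition state and a bond order of 0.80 for N2-C5. The chain between N2 and C4 has a bond order of 1.64 for N2-C7 and a bond order of 1.02 for C4-C7. Among the atoms, the computed charges include N2 with a charge of -0.05 e at the reactant end of the path and N2 with a charge of 0.15 e at the transition state. At the other terminus stand C4 with a charge of 0.26 e at the reactant end of the path and C4 with a charge of 0.05 e at the transition state.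

How do the bonds move along the path? Along the path the bonds change in one stage. The motion across the barrier top carries a single imaginary frequency of 452i cm-1, and C5-C4 makes up 89% of the stretching of the two forming and breaking bonds in the imaginary mode. In terms of progress, C5-C4 has covered 50% of the way to its product bond order at the transition state, and N2-C5 has covered 25% of the way to its product bond order. The two partial bonds are thus less evenly developed than the forecaster expected. The two forming and breaking bonds have made 37% of their change in bond order on average, with a synchronicity of 0.66 at the transition state. On the overall position of this structure along the path, the blind forecast that the transition state would be central does not hold: the transition state is early.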